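Which groups sit on the reacting atoms of `COc1ccc([C:4]#[N+:5][O-:1])cc1.Cl[CH:9]=[CH2:8]>>COc1ccc([C:4]2=[N:5][O:1][C@H:9](Cl)[CH2:8]2)cc1`? C4 carries a phenyl ring with a methoxy group at the opposite ring position, and C4 is triply bonded to N5. N5 bears the positive charge and O1 the negative one. C9 carries the chlorine, while C8 is a bare methylene end.

The step drawn here, read from left to right, is a 1,3-dipolar cycloaddition of a nitrile oxide to an alkene.

Which bonds must change? C4-C8 forms, O1-C9 forms, C4-N5 drops to a double bond, and C8-C9 drops to a single bond. The drawn product holds a ring of five atoms. Chlorine stays on C9, next to O1.

What would one foresee from these structures? The forecaster reasoned that the methoxy group would raise the filled orbitals of the dipole. The forecaster judged that the chlorine would leave the alkene neither strongly activated nor deactivated. The forecaster thought that the aryl group would give up some conjugation on the way to the saddle point. The forecaster expected a barrier somewhat above that of an activated alkene.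

And the energy of the whole step? The forecaster reasoned that two new sigma bonds would more than repay the lost pi bonds. The forecaster expected the step to release energy on balance.

How high is the saddle point? Here the level is ωB97M-V/def2-TZVP//B3LYP-D3(BJ)/def2-SVP in the gas phase, energies are told in electronic energy and a barrier is measured from the separated molecules, save where something else is named. The climb comes out as a barrier of 14.5 kcal/mol at ωB97M-V/def2-TZVP//B3LYP-D3(BJ)/def2-SVP in the gas phase, in electronic energy, above the separated molecules. The blind forecast of 14.0 kcal/mol for the barrier in electronic energy above the separated molecules at ωB97M-V/def2-TZVP//B3LYP-D3(BJ)/def2-SVP in the gas phase lies 0.5 kcal/mol under the calculated value and counts as a hit.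

What does the kind of energy do to that figure? Zero-point energy is the vibrational energy that a molecule keeps even at absolute zero. With it comes a barrier of 15.4 kcal/mol at ωB97M-V/def2-TZVP//B3LYP-D3(BJ)/def2-SVP in the gas phase, in electronic energy with zero-point energy, above the separated molecules. Enthalpy brings a barrier of 14.8 kcal/mol at ωB97M-V/def2-TZVP//B3LYP-D3(BJ)/def2-SVP in the gas phase, in enthalpy, above the separated molecules. Free energy brings a barrier of 27.4 kcal/mol at ωB97M-V/def2-TZVP//B3LYP-D3(BJ)/def2-SVP in the gas phase, in free energy (harmonic, 1 atm), above the separated molecules. The treatment of low modes leads to a barrier of 28.2 kcal/mol at ωB97M-V/def2-TZVP//B3LYP-D3(BJ)/def2-SVP in the gas phase, in free energy (low modes after Grimme, 1 atm), above the separated molecules. The standard state comes next, with a barrier of 25.5 kcal/mol at ωB97M-V/def2-TZVP//B3LYP-D3(BJ)/def2-SVP in the gas phase, in free energy (harmonic, 1 M), above the separated molecules. The last variant stands at a barrier of 26.3 kcal/mol at ωB97M-V/def2-TZVP//B3LYP-D3(BJ)/def2-SVP in the gas phase, in free energy (low modes after Grimme, 1 M), above the separated molecules.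

What does each level return for the same geometries? Keeping the structures of the saddle point and of the minima on both sides as B3LYP-D3(BJ)/def2-SVP gave them, the barrier in electronic energy above the separated molecules in the gas phase is 9.7 kcal/mol at B3LYP-D3(BJ)/def2-SVP, 13.4 kcal/mol at M06-2X/6-31G(d), 9.9 kcal/mol at PBE0-D3(BJ)/def2-SVP, 13.9 kcal/mol at ωB97X-D/def2-SVP and 14.5 kcal/mol at ωB97M-V/def2-TZVP. Taken one at a time, in electronic energy in the gas phase, the change from B3LYP-D3(BJ)/def2-SVP to M06-2X/6-31G(d)//B3LYP-D3(BJ)/def2-SVP raises the barrier, counted from the separated molecules, by 3.7 kcal/mol. Next, in electronic energy in the gas phase, the change from B3LYP-D3(BJ)/def2-SVP to ωB97X-D/def2-SVP//B3LYP-D3(BJ)/def2-SVP raises the barrier, counted from the separated molecules, by 4.2 kcal/mol. Then, in electronic energy in the gas phase, the change from B3LYP-D3(BJ)/def2-SVP to PBE0-D3(BJ)/def2-SVP//B3LYP-D3(BJ)/def2-SVP moves the barrier, counted from the separated molecules, by 0.2 kcal/mol: the two values count as about the same.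

What do continuum solvents add? Going from the gas phase to a conductor-like polarizable continuum model of acetonitrile at B3LYP-D3(BJ)/def2-SVP, in electronic energy, moves the barrier, counted from the separated molecules, by 1.0 kcal/mol: the two values count as about the same. Next, going from the gas phase to the SMD (solvation model based on density) continuum model of acetonitrile at B3LYP-D3(BJ)/def2-SVP, in electronic energy, moves the barrier, counted from the separated molecules, by 0.4 kcal/mol: the two values count as about the same. For the other solvent, going from the gas phase to a conductor-like polarizable continuum model of toluene at B3LYP-D3(BJ)/def2-SVP, in electronic energy, moves the barrier, counted from the separated molecules, by 0.6 kcal/mol: the two values count as about the same. Then, going from the gas phase to the SMD (solvation model based on density) continuum model of toluene at B3LYP-D3(BJ)/def2-SVP, in electronic energy, moves the barrier, counted from the separated molecules, by 0.7 kcal/mol: the two values count as about the same.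

Where does the step lead? The path carries a reaction energy of -48.2 kcal/mol at ωB97M-V/def2-TZVP//B3LYP-D3(BJ)/def2-SVP in the gas phase, in electronic energy, between the minima at the two ends of the path. The calculation also holds a reaction energy of -39.3 kcal/mol at B3LYP-D3(BJ)/def2-SVP in the gas phase, in electronic energy, between the minima at the two ends of the path. The separated sides show a reaction energy of -52.9 kcal/mol at ωB97M-V/def2-TZVP//B3LYP-D3(BJ)/def2-SVP in the gas phase, in electronic energy, between the separate, relaxed molecules of the two sides. The blind forecast of -46.0 kcal/mol for the reaction energy in electronic energy between the separate, relaxed molecules of the two sides at ωB97M-V/def2-TZVP//B3LYP-D3(BJ)/def2-SVP in the gas phase lies 6.9 kcal/mol over the calculated value.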